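`CC(C)[C:7]#[N+:3][N-:2][C:5](C)=[O:6]`

The structures carry an isopropyl group on C7 and a methyl group on C5: `CC(C)[C:7]#[N+:3][N-:2][C:5](C)=[O:6]>>CC(C)[c:7]1[o:6][c:5](C)[n:2][n:3]1`. The step drawn here, read from left to right, is a ring closure of an N-acyl nitrile imine to a 1,3,4-oxadiazole. The reactant is an open chain of five labelled atoms, C7, N3, N2, C5 and O6, in that order. At one end of the chain, C7 carries the isopropyl group through that group's methine carbon, which bears two methyl groups and a hydrogen atom. C7 is joined to N3 by a triple bond, and N3 bears a formal positive charge. N3 is joined by a single bond to N2, which bears a formal negative charge. N2 is in turn joined by a single bond to C5. C5 is the carbonyl carbon of an acetyl group: it carries the methyl group and a double bond to O6, the other end of the chain. The two formal charges sit on neighbouring nitrogen atoms and cancel, and the molecule as drawn is neutral. Neither nitrogen carries a hydrogen atom. The step joins the two ends of the chain. C7-O6 forms as a new bond between the carbon of the triple bond and the carbonyl oxygen. No bond breaks. Three bonds change their order as drawn. C7-N3 drops from a triple to a double bond. C5-O6 drops to a single bond. N2-C5 rises to a double bond. The product, `C[c:5]1[n:2][n:3][c:7](C(C)C)[o:6]1`, contains a new five-membered ring, in which O6 links C5 and C7 and the two nitrogen atoms stand side by side, now free of formal charge. Counted from the reactant at its lowest located minimum; in this class one molecule passes through the saddle point; all at B3LYP-D3(BJ)/def2-SVP in the gas phase, the geometries and harmonic frequencies too. The energy that vibrations keep at absolute zero, the zero-point energy, differs between starting point and saddle point: that difference is added. 5.6 kcal/mol in electronic energy, 5.4 kcal/mol with zero-point energy: a correction of -0.2 kcal/mol. Over 97 counted reactions of the class: a median of -0.4 kcal/mol, -0.5 kcal/mol to -0.3 kcal/mol for four in five. Taking 0.4 kcal/mol off the electronic barrier of each of these reactions gave the one with zero-point energy to within 0.1 kcal/mol in at least four cases in five: the margin to keep. For this reaction the median correction gives 5.2 kcal/mol, the computed barrier 5.4 kcal/mol: a gap of 0.2 kcal/mol, outside the margin.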